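Let us start with what stands on the board: `CN(C)[C:3]([O:9][C@@H:6](CC#N)[CH:1]=[CH2:2])=[CH2:8]`. C3 carries the dimethylamino group, the methylene end C8 and the oxygen O9. O9 is tied to C6, and C6 bears the cyanomethyl chain and the vinyl group made of C1 and C2. Now we follow the six atoms round. C8-C2 forms and O9-C6 breaks. C3-O9 rises to a double bond, and so does C6-C1. C8-C3 drops to a single bond, and C1-C2 drops to a single bond as well. What we draw at the end is `CN(C)[C:3](=[O:9])[CH2:8][CH2:2]/[CH:1]=[CH:6]/CC#N`, an open chain with an amide at one end and the cyano group at the other. At the saddle point the reacting atoms form a ring of six atoms, in the boat shape.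

What would somebody say who has only these drawings? The forecaster reasoned that the dimethylamino group on C3 pushes electron density toward C8, and it reasoned that this should bring the barrier below that of a plain allyl vinyl ether. The cyanomethyl group on C6 was expected to push the barrier up again slightly. The forecaster judged that the boat shape would cost extra against a chair alternative. For the reaction energy, the forecaster argued that a weak carbon-oxygen single bond and two carbon-carbon double bonds are traded for a strong amide carbonyl, a new carbon-carbon single bond and an internal alkene, so that the step should release energy.

Before we write an energy we fix our convention: unless something else is named, an energy here is an electronic energy at ωB97M-V/def2-TZVP on geometries from B3LYP-D3(BJ)/def2-SVP in the gas phase, and a barrier is counted from the reactant at its lowest located minimum. With that settled, the calculation finds a barrier in electronic energy above the reactant at its lowest located minimum at ωB97M-V/def2-TZVP//B3LYP-D3(BJ)/def2-SVP in the gas phase that comes to 24.6 kcal/mol. On the height of the saddle point, the blind forecast of 28.0 kcal/mol for the barrier in electronic energy above the reactant at its lowest located minimum at ωB97M-V/def2-TZVP//B3LYP-D3(BJ)/def2-SVP in the gas phase was 3.4 kcal/mol too high. We also have a reaction energy in electronic energy between the separate, relaxed molecules of the two sides at ωB97M-V/def2-TZVP//B3LYP-D3(BJ)/def2-SVP in the gas phase that comes to -34.0 kcal/mol. The blind forecast of -22.0 kcal/mol for the reaction energy in electronic energy between the separate, relaxed molecules of the two sides at ωB97M-V/def2-TZVP//B3LYP-D3(BJ)/def2-SVP in the gas phase was 12.0 kcal/mol too high.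

Now we ask from where we count. Walking back along the path from the saddle point, we land in a minimum of its own, and from it we get a barrier in electronic energy above the minimum at the reactant end of the path at ωB97M-V/def2-TZVP//B3LYP-D3(BJ)/def2-SVP in the gas phase that comes to 24.3 kcal/mol.

Next we change the level and leave the geometries alone: keeping the structures of the saddle point and of the minima on both sides as B3LYP-D3(BJ)/def2-SVP gave them, the barrier in electronic energy above the reactant at its lowest located minimum in the gas phase is 18.5 kcal/mol at B3LYP-D3(BJ)/def2-SVP, 21.8 kcal/mol at B3LYP/6-31G(d), 24.3 kcal/mol at M06-2X/6-311+G(d,p), 25.2 kcal/mol at M06-2X/def2-TZVP and 24.6 kcal/mol at ωB97M-V/def2-TZVP. Set against the geometry's own level, in electronic energy in the gas phase, the change from B3LYP-D3(BJ)/def2-SVP to B3LYP/6-31G(d)//B3LYP-D3(BJ)/def2-SVP raises the barrier, counted from the reactant at its lowest located minimum, by 3.3 kcal/mol. For the next one, in electronic energy in the gas phase, the change from B3LYP-D3(BJ)/def2-SVP to M06-2X/6-311+G(d,p)//B3LYP-D3(BJ)/def2-SVP raises the barrier, counted from the reactant at its lowest located minimum, by 5.8 kcal/mol. And with the other basis, in electronic energy in the gas phase, the change from B3LYP-D3(BJ)/def2-SVP to M06-2X/def2-TZVP//B3LYP-D3(BJ)/def2-SVP raises the barrier, counted from the reactant at its lowest located minimum, by 6.8 kcal/mol.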